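The bonds to make and break, named by atom label, can be read from this reaction: `C[C:1](O)([N:6]=[O:7])[C:2](=O)O>>C/[C:1](O)=[N+:6](\[O-:7])[C:2](=O)O`. What changes in this step is this: a carbon-nitrogen bond forms, a carbon-carbon bond breaks, a carbon-nitrogen single bond becomes a double bond and a nitrogen-oxygen double bond becomes a single bond; the class of this step holds steps that start from one molecule, taken from a public data set and computed anew, that share one pattern of such changes with it. For the class it counts which bonds change and which of them share an atom, nothing else in the molecule; no member has more than 9 non-hydrogen atoms.

The bond to be made is C2-N6 and the bond to be broken is C1-C2. The starting molecule is an open-chain carboxylic acid with no ring. Its central carbon, C1, carries no hydrogen and bears four groups: a methyl group, a hydroxyl group, the nitroso group and the carboxylic acid group. The nitroso group is N6, joined to C1 by a single bond and to O7 by a double bond, with no other substituent on N6. C2 is the carbon of the acid group, with a carbonyl oxygen and a hydroxyl group of its own, and its one link to the rest of the molecule is C1-C2. That acid group passes from C1 to the neighbouring N6. At the saddle point C1, C2 and N6 form a three-membered ring, and O7 lies outside it. In the product C1-N6 rises to a double bond and N6-O7 drops to a single bond. N6 now bears C1, C2 and O7 and carries a formal positive charge, while O7 carries a formal negative charge.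

Electronic energies in the gas phase, barriers from the minimum at the reactant end of the path; both levels on geometries from B3LYP-D3(BJ)/def2-SVP. 33.6 kcal/mol at B3LYP-D3(BJ)/def2-SVP, 38.6 kcal/mol at ωB97M-V/def2-TZVP: this step's barrier moves by +5.0 kcal/mol between the two. That move has a median of +4.0 kcal/mol in its class (33 steps computed alike) and runs from +2.6 kcal/mol to +5.7 kcal/mol in eight of ten: this step lies inside that span. What carries over to a next step computed alike is the barrier at B3LYP-D3(BJ)/def2-SVP plus the class's median, with an allowance of 1.7 kcal/mol, as an estimate of the barrier at ωB97M-V/def2-TZVP: eight of ten or more of the counted steps lay inside. With nothing added this step's barriers at B3LYP-D3(BJ)/def2-SVP and at ωB97M-V/def2-TZVP lie 5.0 kcal/mol apart; the class's median added gives a sum of 37.6 kcal/mol, 1.0 kcal/mol away: within the allowance. This step is itself among the 33 steps counted.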